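In `C1COC([C@H:7]2[O:4][O:6][O:5][CH2:9]2)O1>>[O:5]=[CH2:9].C1COC(/[CH:7]=[O+:4]\[O-:6])O1`, C7-C9 and O6-O5 are the two bonds that have to be broken.

The step drawn here, read from left to right, is a cycloreversion of a primary ozonide to a carbonyl oxide and a carbonyl compound.

What stands on the left? The reactant `C1COC([C@@H:7]2[CH2:9][O:5][O:6][O:4]2)O1` is one molecule with two rings of five atoms each. The first ring runs from C7 through O4, O6 and O5 to C9 and back to C7, which places three oxygens in an unbroken chain between the two carbons. The second ring consists of two oxygens and three carbons, and it is attached to C7 through the carbon that lies between its two oxygens.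

What stands on the right? There are two separate molecules. Formaldehyde, `[CH2:9]=[O:5]`, contains C9 and O5. The carbonyl oxide `[O-:6]/[O+:4]=[CH:7]\C1OCCO1` contains C7, O4 and O6, and it keeps the second ring.

Which bonds are new on the product side? The drawing links no pair of atoms that was unlinked on the left. C7-O4 rises to a double bond, and O5-C9 rises to a double bond.

What sits at the reacting atoms? C7 carries one hydrogen and the second ring, and C9 carries two hydrogens. In the carbonyl oxide, O4 bears a formal positive charge and O6 a formal negative charge.

Only the level of the energy changes: the geometries are those of B3LYP-D3(BJ)/def2-SVP; the comparison is of electronic energies in the gas phase; by reaction energy is meant the difference between the separate, relaxed molecules of the two sides. This step's reaction energy is 13.9 kcal/mol at M06-2X/def2-TZVP and 14.6 kcal/mol at ωB97M-V/def2-TZVP, a shift of +0.7 kcal/mol. Within the class, over 31 counted steps, the median shift is +0.8 kcal/mol, with eight of ten between +0.4 kcal/mol and +1.1 kcal/mol; this step is among those counted and lies inside that span. For a further step in this class, the class's rule gives its reaction energy at ωB97M-V/def2-TZVP as the one at M06-2X/def2-TZVP plus 0.8 kcal/mol, allowing 0.4 kcal/mol, that span's farthest reach from its median; that margin is on the change of level alone. Applied to this step, the rule turns 13.9 kcal/mol into 14.7 kcal/mol (plus 0.8 kcal/mol); the calculation at ωB97M-V/def2-TZVP has 14.6 kcal/mol, 0.1 kcal/mol away, inside the margin.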